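Bonds to make and break in `C[C:1]#[N+:9][CH-:6]/[C:5](C)=[N:8]/c1ccc(F)cc1>>C[c:1]1[n:9][cH:6][c:5](C)[n:8]1-c1ccc(F)cc1`: C1-N8 is the one new bond, and C1-N9, C5-N8 and C6-C5 stay between the same atoms and change order. As drawn, from left to right, this step is a ring closure of a C-imidoyl nitrile ylide to an imidazole.

Reading the reactant along its chain: C1 bears a methyl group and is triple-bonded to N9; N9 is single-bonded to C6; C6 bears one hydrogen and is single-bonded to C5; C5 bears another methyl group and is double-bonded to N8; N8 bears the para-fluorophenyl group. The formal charges as drawn are plus on N9 and minus on C6, on neighbouring atoms, and the molecule is neutral overall. The chain C1, N9, C6, C5, N8 has five atoms with C1 and N8 at its two ends, so joining those two closes a five-membered ring. Nothing leaves and no hydrogen changes place; reactant and product have the same atoms.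

Four bonds are involved. C1-N8 forms. C1-N9 drops to a double bond in the drawing with localised bonds, C5-N8 drops to a single bond, and C6-C5 rises to a double bond. New in `C[c:5]1[cH:6][n:9][c:1](C)[n:8]1-c1ccc(F)cc1` is the five-membered ring closed through C1-N8, and every ring atom is formally neutral. C1 now bears its methyl group and both ring nitrogens, N8 bears C1, C5 and the para-fluorophenyl group, C5 bears its methyl group, and C6 bears its hydrogen.

Gas phase, electronic energies, barriers from the reactant at its lowest located minimum; the geometries come from B3LYP-D3(BJ)/def2-SVP. 1.4 kcal/mol at B3LYP-D3(BJ)/def2-SVP, 1.1 kcal/mol at ωB97M-V/def2-TZVP: this step's barrier moves by -0.3 kcal/mol between the two. Its class, 42 steps computed alike, has a median of -0.5 kcal/mol for that change, with eight of ten from -0.9 kcal/mol to +1.0 kcal/mol: this step lies inside that span. Between B3LYP-D3(BJ)/def2-SVP and ωB97M-V/def2-TZVP the class's median move is small, -0.5 kcal/mol: on a next step of this class computed alike it is the allowance that counts: 1.5 kcal/mol around the barrier at B3LYP-D3(BJ)/def2-SVP with the median added, as in eight of ten or more of these steps. On this step itself 1.4 kcal/mol with the median added gives 0.9 kcal/mol, 0.2 kcal/mol from the 1.1 kcal/mol at ωB97M-V/def2-TZVP: within that allowance; without the median added the miss is 0.3 kcal/mol; this step is one of the 42 steps counted.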